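What happens to the atoms when this azine meets this alkene, and what does the barrier of the step come to in two kinds of calculation?

Start with what is drawn, `C[c:8]1[n:4][cH:2][cH:7][n:6][n:5]1.CS[CH:1]=[CH2:9]>>CS[C@H:1]1[C@H:7]2[CH:2]=[N:4][C@:8](C)([N:5]=[N:6]2)[CH2:9]1`: a methyl group sits on C8 of the ring, a hydrogen sits on each of C2 and C7, and on the alkene a methylthio group and a hydrogen sit on C1, while C9 is a bare methylene end.

As drawn, from left to right, this step is a Diels-Alder reaction of an azine with an alkene.

Now go round the azine. It is a six-membered ring of C8, N4, C2, C7, N6 and N5, with three nitrogen atoms in it. N5 and N6 are neighbours, and N4 stands alone between C8 and C2. C8 and C7 lie opposite each other, with two ring atoms between them on either path round the ring. These two carbons are the ring's reacting atoms. The bond C8-C9 forms, joining the methylene end to the methyl-bearing carbon, and the bond C7-C1 forms, joining the sulfur-bearing carbon to the ring carbon that carries hydrogen. The alkene bond C9-C1 drops to a single bond. In the ring, C8-N5, N6-C7, C8-N4 and C2-C7 each drop to a single bond, while N5-N6 and N4-C2 each rise to a double bond.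

What is new in the product is a bicyclic cage: C8 and C7 are its bridgeheads, linked by three two-atom bridges, N5-N6, N4-C2 and C9-C1. C8 now bears its methyl group, two nitrogen atoms and C9, and C1 bears the methylthio group, a hydrogen, C9 and C7.

Counted from the separated molecules: electronic energies, gas phase, geometries from B3LYP-D3(BJ)/def2-SVP throughout. The barrier of this step: 17.4 kcal/mol at B3LYP-D3(BJ)/def2-SVP; 21.7 kcal/mol at B3LYP-D3(BJ)/def2-TZVP; the move, +4.3 kcal/mol. Eight of ten of the 221 steps of its class computed alike show a move between +3.6 kcal/mol and +5.5 kcal/mol, with a median of +4.3 kcal/mol: this step lies inside that span. A next step of this class computed alike: its barrier at B3LYP-D3(BJ)/def2-SVP plus the class's median, give or take 1.2 kcal/mol, is what to expect at B3LYP-D3(BJ)/def2-TZVP: it held in eight of ten or more of these steps. For this step too the sum came within the allowance: 21.7 kcal/mol, 0.0 kcal/mol from its barrier at B3LYP-D3(BJ)/def2-TZVP.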